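On seeing the structures, the forecaster thought of a pericyclic group transfer. Two hydrogens leave one molecule and add across the double bond of the other. The drawn reaction is `[OH:8][CH3:9].C/[CH:4]=[CH:2]\N>>[O:8]=[CH2:9].C[CH2:4][CH2:2]N`. As to the names used below, partner A is `[CH3:9][OH:8]`, which bears H8, H9, O8 and C9, and partner B is `C/[CH:4]=[CH:2]\N`, which bears C2 and C4. Four bonds to hydrogen change as drawn: O8-H8 breaks, C9-H9 breaks, H8-C4 forms and H9-C2 forms. The six reacting atoms H8, O8, C9, H9, C2 and C4 close a ring at the transition state. The products are `C=O` and `CCCN`.

The forecaster reasoned that the nitrogen lone pair of partner B should push electron density onto C4. It reasoned that C4 would therefore take the hydroxyl hydrogen as a proton. The forecaster argued that C2 would then want a hydride, and that the hydrogen on C9 could serve as one. The hydride part was expected to trail the proton part. For that reason the forecaster expected a moderately stretched bond from C9 to H9, and it expected the new bond from H9 to C2 to be still somewhat long. The forecaster judged partner A to be a poor hydride donor, so the barrier should stay high even with the help of the amino group. The forecaster assumed that hydrogenating the double bond would release more than dehydrogenating partner A costs. A transition state near the middle of the path was expected on that ground.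

The geometry of the saddle point comes before any energy. The calculation gives H9-C2 at 1.56 Å and H8-C4 at 1.22 Å and C9-H9 at 1.24 Å and O8-H8 at 1.41 Å at the transition state. For reference, the calculation starts with C9-H9 measuring 1.11 Å at the reactant end of the path and O8-H8 measuring 0.97 Å. The products end with H9-C2 measuring 1.11 Å at the product end of the path and H8-C4 measuring 1.10 Å. How far each bond has changed is a question of bond orders, and here the charges are IAO charges and the bond orders are of Wiberg's kind, in the IAO basis, at B3LYP-D3(BJ)/def2-SVP. On the side of the hydroxyl hydrogen, O8-H8 has made 66% of its change in bond order at the transition state, and H8-C4 has made 64% of its change in bond order. On the side of the hydrogen from C9, C9-H9 has made 33% of its change in bond order, and H9-C2 has made 32% of its change in bond order. Across the two sides, at the transition state, C9-H9 is less advanced than O8-H8, and at the transition state, H9-C2 is less advanced than H8-C4. Over the whole ring, the four forming and breaking bonds have made 49% of their change in bond order on average at the transition state. The calculation also gives a synchronicity of 0.78 at the transition state. As for the course of the reaction, the path runs in one stage.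

The height of the saddle point is the remaining question. For the energies, the level is ωB97M-V/def2-TZVP//B3LYP-D3(BJ)/def2-SVP in the gas phase and the energies are given in electronic energy, unless something else is named; a barrier is counted from the complex of the two partners. The calculation gives a 43.9 kcal/mol barrier in electronic energy above the complex of the two partners at ωB97M-V/def2-TZVP//B3LYP-D3(BJ)/def2-SVP in the gas phase. Across the step the calculation gives a reaction energy of 1.8 kcal/mol in electronic energy between the minima at the two ends of the path at ωB97M-V/def2-TZVP//B3LYP-D3(BJ)/def2-SVP in the gas phase.

The verdicts can now be taken item by item. On the new bond to C2: the blind forecast of 1.50 Å for H9-C2 at the transition state came out 0.06 Å too short, which counts as a hit. On the bond leaving C9: the forecast of 1.32 Å for C9-H9 came out 0.08 Å too long, which counts as a hit. On the place of the saddle point along the path: the blind forecast that the transition state would be central holds: the transition state is central. On the barrier: the blind forecast of 36.0 kcal/mol for the barrier in electronic energy above the complex of the two partners at ωB97M-V/def2-TZVP//B3LYP-D3(BJ)/def2-SVP in the gas phase came out 7.9 kcal/mol too low.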